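`Br[C:8]#[N+:9][O-:3].C[C:4]1=[CH:1]CCC1=O>>C[C@@:4]12C(=O)CC[C@@H:1]1[O:3][N:9]=[C:8]2Br`

`Br[C:8]#[N+:9][O-:3].COC(=O)[C:4]1=[CH:1]CCC1=O>>COC(=O)[C@@:4]12C(=O)CC[C@@H:1]1[O:3][N:9]=[C:8]2Br`

The two reactions drawn here belong to one class: read from left to right, each is a 1,3-dipolar cycloaddition of a nitrile oxide to an alkene.

The methyl member and the methoxycarbonyl member start from the same nitrile oxide: bromine sits on C8, C8 is triply bonded to N9, and N9 carries O3, with a positive charge on N9 and a negative charge on O3. Both also use the same ring, a cyclopentenone with a C4-C1 double bond. C1 carries one hydrogen, C4 is bonded to the ketone carbon, and the remaining two ring carbons are methylene groups. The one change is the group on C4: a methyl group in the methyl member, and in the methoxycarbonyl member an ester group joined through its carbonyl carbon. That group therefore sits directly on an atom that gains a bond. In each reaction two bonds form, C8-C4 and O3-C1, and nothing breaks as drawn. C4-C1 drops to a single bond, and C8-N9 goes from triple to double. Each product is a fused bicycle: a cyclopentanone shares C4-C1 with a five-membered ring made up of C4, C8, N9, O3 and C1. C8 keeps its bromine, C1 keeps its hydrogen, and C4 ends up with four bonds to carbon, one of them to the varied group.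

Gaps of 1.0 kcal/mol or less are left uncalled; both members' barriers are counted from the separated molecules; the numbers compared are electronic energies at B3LYP-D3(BJ)/def2-SVP; both media are asked on one set of geometries, optimised in the gas phase.

The methyl member's barrier stands at 5.0 kcal/mol and the methoxycarbonyl member's at 2.2 kcal/mol in the gas phase: the methoxycarbonyl member has the lower one, by 2.8 kcal/mol.

In a conductor-like polarizable continuum model of toluene, the methyl member has a barrier of 6.1 kcal/mol and the methoxycarbonyl member one of 3.5 kcal/mol, a gap of 2.6 kcal/mol with the methoxycarbonyl member as the lower.

Between the gas phase and the conductor-like model of toluene the two barriers move by +1.1 kcal/mol (the methyl member) and +1.3 kcal/mol (the methoxycarbonyl member); taken as the methoxycarbonyl member's barrier less the methyl member's, the gap is -2.8 kcal/mol in the gas phase and -2.6 kcal/mol in the conductor-like model of toluene, a move of 0.2 kcal/mol.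

For the 781 pairs counted in this class, which 884 reactions make up, a barrier's move has a median size of 0.9 kcal/mol, a gap's move one of 0.2 kcal/mol, and eight of ten gaps move by no more than 0.4 kcal/mol; 445 of the pairs have a gap that is called in the gas phase: in the conductor-like model of toluene the order is kept in 420 of these, turned round in none and too close to call in 25; this pair is one of those counted.

Should a further pair of this class come up, take the gap in the gas phase as the estimate of the gap in the conductor-like model of toluene, usually to within 0.4 kcal/mol; against a gap's 0.2 kcal/mol, a barrier's own median move is 0.9 kcal/mol: twice as much or more; the 0.4 kcal/mol comes from the spread of the gaps' moves and holds nothing of the error of the continuum model.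

This pair's gap moves by 0.2 kcal/mol, within the 0.4 kcal/mol that eight of ten keep; the pair's order holds: the methoxycarbonyl member has the lower barrier in the gas phase and in the conductor-like model of toluene.

How often such an estimate holds was counted on some computed cases of the class; for further cases it may hold less often.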